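`C1CC1[C@H:2]1[CH:7]=[CH:1][CH2:3][N:5]=[N:6]1`

The drawing comes first: a cyclopropyl group on a six-membered ring. C2 carries that group and is bonded to N6 and C7. C3 is a methylene end, bonded to N5 and C1. C7 and C1 share the carbon-carbon double bond of the ring, and N5 and N6 share its nitrogen-nitrogen double bond. The reaction as drawn is `C1CC1[C@H:2]1[CH:7]=[CH:1][CH2:3][N:5]=[N:6]1>>C1CC1/[CH:2]=[CH:7]\[CH:1]=[CH2:3].[N:6]#[N:5]`. As drawn, from left to right, this step is a retro-Diels-Alder loss of dinitrogen from a 3,6-dihydropyridazine to a diene.

Which bonds have to change? C2-N6 and C3-N5 break. C2-C7 and C1-C3 rise to double bonds, C7-C1 drops to a single bond, and N5-N6 rises to a triple bond.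

What could be guessed from this alone? The forecaster reasoned that the two carbon-nitrogen bonds would be weak. It expected the developing triple bond to stabilize the transition state. The forecaster thought the cyclopropyl group on C2 should lower the barrier a little. The forecaster reasoned that the stability of the triple bond and the conjugation of the diene should place the products below the reactant.

How high is the saddle point, then, and counted how? What follows is electronic energy at ωB97M-V/def2-TZVP on geometries from B3LYP-D3(BJ)/def2-SVP in the gas phase wherever nothing else is named, with each barrier counted from the reactant at its lowest located minimum. The calculation finds a barrier of 14.8 kcal/mol in electronic energy above the reactant at its lowest located minimum at ωB97M-V/def2-TZVP//B3LYP-D3(BJ)/def2-SVP in the gas phase. The blind forecast of 28.0 kcal/mol for the barrier in electronic energy above the reactant at its lowest located minimum at ωB97M-V/def2-TZVP//B3LYP-D3(BJ)/def2-SVP in the gas phase was 13.2 kcal/mol too high.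

Is that the only number one could quote? With vibration included, the next figure is a barrier of 12.8 kcal/mol in electronic energy with zero-point energy above the reactant at its lowest located minimum at ωB97M-V/def2-TZVP//B3LYP-D3(BJ)/def2-SVP in the gas phase. The enthalpy of activation is the heat content of the saddle point minus that of the reactant, with zero-point and thermal energy included. On that count the step costs a barrier of 13.0 kcal/mol in enthalpy above the reactant at its lowest located minimum at ωB97M-V/def2-TZVP//B3LYP-D3(BJ)/def2-SVP in the gas phase. Next comes a barrier of 12.4 kcal/mol in free energy (harmonic, 1 atm) above the reactant at its lowest located minimum at ωB97M-V/def2-TZVP//B3LYP-D3(BJ)/def2-SVP in the gas phase. A change of standard state brings a barrier of 12.4 kcal/mol in free energy (harmonic, 1 M) above the reactant at its lowest located minimum at ωB97M-V/def2-TZVP//B3LYP-D3(BJ)/def2-SVP in the gas phase. A second treatment of the low modes gives a barrier of 12.5 kcal/mol in free energy (low modes after Grimme, 1 atm) above the reactant at its lowest located minimum at ωB97M-V/def2-TZVP//B3LYP-D3(BJ)/def2-SVP in the gas phase. Its counterpart at the other standard state is a barrier of 12.5 kcal/mol in free energy (low modes after Grimme, 1 M) above the reactant at its lowest located minimum at ωB97M-V/def2-TZVP//B3LYP-D3(BJ)/def2-SVP in the gas phase.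

Does the answer depend on the functional? Keeping the structures of the saddle point and of the minima on both sides as B3LYP-D3(BJ)/def2-SVP gave them, the barrier in electronic energy above the reactant at its lowest located minimum in the gas phase is 11.4 kcal/mol at B3LYP-D3(BJ)/def2-SVP, 13.7 kcal/mol at PBE0-D3(BJ)/def2-TZVP, 15.5 kcal/mol at ωB97X-D/6-311+G(d,p) and 14.8 kcal/mol at ωB97M-V/def2-TZVP. Taken one at a time, going from B3LYP-D3(BJ)/def2-SVP to PBE0-D3(BJ)/def2-TZVP//B3LYP-D3(BJ)/def2-SVP, in electronic energy in the gas phase, raises the barrier, counted from the reactant at its lowest located minimum, by 2.4 kcal/mol. Likewise, going from B3LYP-D3(BJ)/def2-SVP to ωB97X-D/6-311+G(d,p)//B3LYP-D3(BJ)/def2-SVP, in electronic energy in the gas phase, raises the barrier, counted from the reactant at its lowest located minimum, by 4.2 kcal/mol.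

What does a surrounding medium do? Going from the gas phase to a conductor-like polarizable continuum model of acetonitrile at B3LYP-D3(BJ)/def2-SVP, in electronic energy, raises the barrier, counted from the reactant at its lowest located minimum, by 1.7 kcal/mol. Then, going from the gas phase to the SMD (solvation model based on density) continuum model of acetonitrile at B3LYP-D3(BJ)/def2-SVP, in electronic energy, raises the barrier, counted from the reactant at its lowest located minimum, by 2.1 kcal/mol. For the other solvent on hand, going from the gas phase to a conductor-like polarizable continuum model of toluene at B3LYP-D3(BJ)/def2-SVP, in electronic energy, moves the barrier, counted from the reactant at its lowest located minimum, by 0.9 kcal/mol, which counts as about the same. Finally, going from the gas phase to the SMD (solvation model based on density) continuum model of toluene at B3LYP-D3(BJ)/def2-SVP, in electronic energy, raises the barrier, counted from the reactant at its lowest located minimum, by 1.1 kcal/mol.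

Where does the step lead? The path ends with a reaction energy of -37.6 kcal/mol in electronic energy between the minima at the two ends of the path at ωB97M-V/def2-TZVP//B3LYP-D3(BJ)/def2-SVP in the gas phase. The same ends give a reaction energy of -34.1 kcal/mol in electronic energy between the minima at the two ends of the path at B3LYP-D3(BJ)/def2-SVP in the gas phase. The separated products give a reaction energy of -38.4 kcal/mol in electronic energy between the separate, relaxed molecules of the two sides at ωB97M-V/def2-TZVP//B3LYP-D3(BJ)/def2-SVP in the gas phase. The blind forecast of -48.0 kcal/mol for the reaction energy in electronic energy between the separate, relaxed molecules of the two sides at ωB97M-V/def2-TZVP//B3LYP-D3(BJ)/def2-SVP in the gas phase was 9.6 kcal/mol too low.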